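Look at the starting molecule with me, `[H]/N=[C:8]([C:5](N)=O)/[C:7](N)=[CH:9]/N`, and read off what sits where. C8 is the carbon of an imine: it is double-bonded to a nitrogen that bears a hydrogen, and it carries two carbon neighbours, C5 and C7. What is C5? It is the carbonyl carbon of a primary amide group. C7 bears an amino group and is double-bonded to C9, and C9 holds a hydrogen and a second amino group. You have a chain, then, with the amide hanging on the imine carbon.

Now look at the product, `N=[C:8]=[C:7](N)[CH:9](N)[C:5](N)=O`. Where is the amide group? It stands on C9. Read the changes off the two drawings. C5-C8 breaks. C5-C9 forms. C7-C9 drops to a single bond, and C8-C7 rises to a double bond, so C8 ends up with a double bond on each side, one to nitrogen and one to C7. The amide carbon has moved from one end of the three-carbon unit C8, C7, C9 to the other end.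

What does the saddle point look like? The reacting atoms C5, C8, C7 and C9 form a ring of four atoms there. The saddle point and the minima on both sides of it were optimised at B3LYP-D3(BJ)/def2-SVP in the gas phase; each other level you will meet is a single point on those structures.

Two questions are open. How high is the climb for this migration? And what is the energy of the product end against the reactant end? Before any energy, fix the convention: barriers are counted from the minimum at the reactant end of the path; unless something else is named they are given in electronic energy, in the gas phase, at B3LYP-D3(BJ)/def2-SVP.

For the climb, the calculation finds a 77.8 kcal/mol barrier in electronic energy above the minimum at the reactant end of the path at B3LYP-D3(BJ)/def2-SVP in the gas phase. For the two ends of the path it finds a 21.9 kcal/mol reaction energy in electronic energy between the minima at the two ends of the path at B3LYP-D3(BJ)/def2-SVP in the gas phase.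

What happens to the number when the level changes? Start with the level closest in name, the one that leaves out the dispersion correction. Here you get a 78.3 kcal/mol barrier in electronic energy above the minimum at the reactant end of the path at B3LYP/def2-SVP//B3LYP-D3(BJ)/def2-SVP in the gas phase, beside a 22.0 kcal/mol reaction energy in electronic energy between the minima at the two ends of the path at B3LYP/def2-SVP//B3LYP-D3(BJ)/def2-SVP in the gas phase. As for the shift, in electronic energy in the gas phase, the change from B3LYP-D3(BJ)/def2-SVP to B3LYP/def2-SVP//B3LYP-D3(BJ)/def2-SVP moves the barrier, counted from the minimum at the reactant end of the path, by 0.5 kcal/mol, which counts as about the same.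

Next take a level with another functional and another basis set. This single point yields a 75.3 kcal/mol barrier in electronic energy above the minimum at the reactant end of the path at M06-2X/def2-TZVP//B3LYP-D3(BJ)/def2-SVP in the gas phase. The ends of the path are separated by a 19.0 kcal/mol reaction energy in electronic energy between the minima at the two ends of the path at M06-2X/def2-TZVP//B3LYP-D3(BJ)/def2-SVP in the gas phase. Against the geometry's own level, in electronic energy in the gas phase, the change from B3LYP-D3(BJ)/def2-SVP to M06-2X/def2-TZVP//B3LYP-D3(BJ)/def2-SVP lowers the barrier, counted from the minimum at the reactant end of the path, by 2.4 kcal/mol.

One level is left. Its answer for the climb is a 73.3 kcal/mol barrier in electronic energy above the minimum at the reactant end of the path at ωB97M-V/def2-TZVP//B3LYP-D3(BJ)/def2-SVP in the gas phase. With it comes a 19.0 kcal/mol reaction energy in electronic energy between the minima at the two ends of the path at ωB97M-V/def2-TZVP//B3LYP-D3(BJ)/def2-SVP in the gas phase. And the shift? In electronic energy in the gas phase, the change from B3LYP-D3(BJ)/def2-SVP to ωB97M-V/def2-TZVP//B3LYP-D3(BJ)/def2-SVP lowers the barrier, counted from the minimum at the reactant end of the path, by 4.5 kcal/mol.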